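`O=[C:2]=[CH2:4].C=C=N[CH:9]=C`

In this step between ketene and a vinyl ketenimine, which bonds are made and broken, and how far does the barrier differ between two kinds of calculation?

The bonds to make and break, C2-C9, C4-H9 and C9-H9, stand in the drawn reaction: `O=[C:2]=[CH2:4].C=C=N[CH:9]=C>>C=C=N[C:9](=C)[C:2](=O)[CH3:4]`. A carbon-carbon bond forms, a carbon-hydrogen bond forms, a carbon-hydrogen bond breaks and a carbon-carbon double bond becomes a single bond: this pattern the step shares with the other members of its class, steps that start from two molecules, all from a public data set, all recomputed alike. For the class it counts which bonds change and which of them share an atom, nothing else in the molecules; no member has more than 10 non-hydrogen atoms.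

Take the two molecules in turn. In ketene, C2 is the central carbon: it carries the oxygen and no hydrogen, and it is doubly bonded to C4, a methylene carbon with two hydrogens. The partner is a ketenimine with a vinyl group on its nitrogen. The reacting atom there is C9, the inner carbon of that vinyl group, which carries the nitrogen, a terminal methylene group and H9. H9 leaves C9 for C4: C9-H9 breaks and C4-H9 forms. C2 takes the place that H9 held on C9 as C2-C9 forms, and C4-C2 drops to a single bond. At the saddle point, C2, C4, H9 and C9 form a ring of four atoms. The product has an acetyl group on C9: C4 now carries three hydrogens, and C2 is a carbonyl carbon bonded to C4 and C9.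

Both barriers are electronic energies in the gas phase, counted from the separated molecules, on geometries from B3LYP-D3(BJ)/def2-SVP. At B3LYP/def2-SVP this step's barrier is 58.0 kcal/mol, at B3LYP-D3(BJ)/def2-SVP 53.0 kcal/mol: a move by -5.0 kcal/mol. The class's own record, 86 steps computed alike: a median move of -5.7 kcal/mol, eight of ten from -7.4 kcal/mol to -4.2 kcal/mol: this step lies inside that span. Take the barrier at B3LYP/def2-SVP of a next step computed alike and add the median of its class; the barrier at B3LYP-D3(BJ)/def2-SVP should lie within 1.7 kcal/mol of that: of the steps counted, eight of ten or more bear that out. If nothing is added, this step's barrier at B3LYP/def2-SVP is 5.0 kcal/mol off the one at B3LYP-D3(BJ)/def2-SVP; with the median added the sum reads 52.3 kcal/mol and misses by 0.7 kcal/mol: within the allowance. This step is itself among the 86 steps counted.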